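`Cl[C:4]#[N+:9][O-:2].C[C:1](C)=[CH:5]c1ccccc1`

Five atoms make up the ring in which the bonds change at the saddle point: C4, N9, O2, C1 and C5. Where do you find them? In the reaction as drawn: `Cl[C:4]#[N+:9][O-:2].C[C:1](C)=[CH:5]c1ccccc1>>C[C:1]1(C)[O:2][N:9]=[C:4](Cl)[C@@H:5]1c1ccccc1`.

As drawn, from left to right, this step is a 1,3-dipolar cycloaddition of a nitrile oxide to an alkene.

What are the two molecules? Take the nitrile oxide `[O-:2][N+:9]#[C:4]Cl` and read along its chain. C4 bears a chlorine atom and has a triple bond to N9. N9 carries a formal positive charge, and O2, joined to N9 by a single bond, carries a formal negative charge. Now the alkene `C[C:1](C)=[CH:5]c1ccccc1`: its double bond lies between C1 and C5. C1 bears two methyl groups, and C5 bears one hydrogen and a phenyl ring.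

Which atom meets which? The labels tell you. O2, the end of the nitrile oxide with the negative charge, meets C1, the alkene carbon with the two methyl groups. C4, the end with the chlorine, meets C5, the alkene carbon with the phenyl ring. Two bonds form, C4-C5 and O2-C1.

And the bonds that are already there? C5-C1 drops to a single bond. C4-N9 is drawn triple in the nitrile oxide and double in the product. The formal charges on N9 and O2 are absent from the drawn product.

What do you have at the end? A new ring of five atoms, with the chlorine on C4, the two methyl groups on C1, and the phenyl ring on C5, which is drawn with a defined configuration.

Both barriers count from the separated molecules, at B3LYP-D3(BJ)/def2-SVP in the gas phase, with geometries and harmonic frequencies of that level; in this class two molecules meet at the saddle point. Zero-point energy is what a molecule's vibrations keep at absolute zero; a barrier takes in its change from starting point to saddle point. A correction of +0.5 kcal/mol leads from 3.1 kcal/mol in electronic energy to 3.6 kcal/mol with zero-point energy. Over 1,460 counted reactions of the class: a median of +0.8 kcal/mol, +0.2 kcal/mol to +1.2 kcal/mol for four in five. For a further reaction of the class: its electronic barrier plus 0.8 kcal/mol, margin 0.6 kcal/mol: enough in at least four of five counted reactions. This reaction's own sum, 3.9 kcal/mol, misses the computed 3.6 kcal/mol by 0.3 kcal/mol: inside the margin.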